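`C/[CH:3]=[CH:2]/CCC/[CH:8]=[CH:6]/[C:7](C(F)(F)F)=[CH2:5]`

As drawn, a trifluoromethyl group sits on C7 and a methyl group sits on C3, and both of these carbons are reacting atoms: `C/[CH:3]=[CH:2]/CCC/[CH:8]=[CH:6]/[C:7](C(F)(F)F)=[CH2:5]>>C[C@H:3]1[CH2:5][C:7](C(F)(F)F)=[CH:6][C@@H:8]2CCC[C@@H:2]21`. The step drawn here, read from left to right, is an intramolecular Diels-Alder reaction.

Which atoms make up the diene? C5, C7, C6 and C8 stand in one unbranched chain of four carbons, with double bonds at C5-C7 and C6-C8 and a single bond at C7-C6 between them. C5 is a methylene end with two hydrogens. C7 bears the trifluoromethyl group and no hydrogen. C6 bears one hydrogen. C8 bears one hydrogen and the tether.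

Which atoms make up the dienophile? C3 and C2 share the third double bond of the molecule. C3 bears the methyl group and one hydrogen, and C2 bears one hydrogen and the other end of the tether. The C3-C2 and C6-C8 double bonds are both drawn trans.

What links the two units? Three methylene groups in an unbranched chain run from C2 to C8, so the diene and the dienophile belong to one molecule.

Which bonds change? C5-C3 forms, between the methylene end and the carbon with the methyl group. C8-C2 forms, between the two carbons that carry the tether. C5-C7, C6-C8 and C3-C2 each drop to a single bond. C7-C6 rises to a double bond.

What is new in the product `C[C@H:3]1[CH2:5][C:7](C(F)(F)F)=[CH:6][C@@H:8]2CCC[C@@H:2]21`? A six-membered ring runs through C2, C3, C5, C7, C6 and C8, and C8-C2 also closes a five-membered ring with the three methylene groups. The ring double bond now lies between C7, still bearing the trifluoromethyl group, and C6. C2, C3 and C8 are drawn as stereocentres, each with one hydrogen.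

Both barriers count from the reactant at its lowest located minimum, at B3LYP-D3(BJ)/def2-SVP, with geometries and harmonic frequencies of that level, as an ideal gas at 298.15 K and 1 atm; in this class one molecule passes through the saddle point. Added here are the changes in zero-point energy and thermal enthalpy and the entropy term, which is minus the temperature times the change in entropy. 21.0 kcal/mol in electronic energy, 24.2 kcal/mol in free energy: a correction of +3.2 kcal/mol. One molecule keeps its translation and nearly all its rotation: the entropy term alone comes to +3.7 kcal/mol. In the 338 reactions counted for this class the median correction is +4.1 kcal/mol, four in five from +2.8 kcal/mol to +5.1 kcal/mol; here it lies inside that range. A margin of 1.3 kcal/mol around the electronic barrier plus 4.1 kcal/mol took in at least four in five of these reactions: keep it for a further reaction. This reaction's own sum, 25.1 kcal/mol, misses the computed 24.2 kcal/mol by 0.9 kcal/mol: inside the margin.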